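What barrier and what transition state belong to the step `C[Si](C)(C)C[C:4]([CH:8]=[CH2:9])=[N+:3]=[N-:2]>>C[Si](C)(C)C[C:4]1=[CH:8][CH2:9][N:2]=[N:3]1`, reasoning forward from the structures?

The forecaster thought of a conjugated chain that would curl shut, with the terminal nitrogen N2 closing onto the terminal vinyl carbon C9.

The step drawn here, read from left to right, is a 1,5-electrocyclisation of a vinyldiazo compound to a 3H-pyrazole.

The drawing can be read directly. The diazo carbon C4 carries the trimethylsilylmethyl group and the vinyl group, and C8 and C9 are joined by the double bond of that vinyl group. N3 stands between C4 and N2, with the formal positive charge on N3 and the formal negative charge on N2. The product holds a five-membered ring. C9-N2 forms, C8-C4 rises to a double bond, and both C9-C8 and C4-N3 drop to single bonds. N3-N2 is drawn as a double bond on both sides, so the drawing alone says nothing about that bond.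

The forecaster judged the trimethylsilylmethyl group to be remote from the closing atoms. It expected that group to leave the behaviour of the parent closure nearly unchanged. The forecaster reasoned that the molecule would have to rotate from an extended form into a folded one, and that this cost would be included in the barrier. The forecaster argued that the barrier should come mostly from lost conjugation and from pyramidalisation at C9. The forecaster inferred a figure for the barrier from these costs. The forecaster expected C9-N2 to be still long at the transition state, and it guessed a length for that bond. The forecaster pictured the ring geometry as largely formed with the bond far from its final length, and it concluded that the transition state would be central.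

The calculation now takes over, and the opening question is how the path runs. The path has a single stage.

Next comes the height of the climb, and with it the convention for the energies that come up from here on. Barriers are counted from the reactant at its lowest located minimum; unless something else is named they are given in electronic energy, in the gas phase, at ωB97M-V/def2-TZVP//B3LYP-D3(BJ)/def2-SVP.

How far do continuum surroundings move the barrier? Going from the gas phase to a conductor-like polarizable continuum model of toluene at B3LYP-D3(BJ)/def2-SVP, in electronic energy, moves the barrier, counted from the reactant at its lowest located minimum, by 0.3 kcal/mol, which counts as about the same. Going from the gas phase to the SMD (solvation model based on density) continuum model of toluene at B3LYP-D3(BJ)/def2-SVP, in electronic energy, moves the barrier, counted from the reactant at its lowest located minimum, by 0.7 kcal/mol, which counts as about the same. Going from the gas phase to a conductor-like polarizable continuum model of acetonitrile at B3LYP-D3(BJ)/def2-SVP, in electronic energy, moves the barrier, counted from the reactant at its lowest located minimum, by 0.6 kcal/mol, which counts as about the same. Going from the gas phase to the SMD (solvation model based on density) continuum model of acetonitrile at B3LYP-D3(BJ)/def2-SVP, in electronic energy, lowers the barrier, counted from the reactant at its lowest located minimum, by 1.1 kcal/mol.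

Now the height of the barrier itself. The barrier in electronic energy above the reactant at its lowest located minimum in the gas phase, always with the saddle point and the minima on both sides as optimised at B3LYP-D3(BJ)/def2-SVP, comes to 23.2 kcal/mol at B3LYP-D3(BJ)/def2-SVP, 23.1 kcal/mol at PBE0-D3(BJ)/def2-SVP, 22.4 kcal/mol at PBE0-D3(BJ)/def2-TZVP, 24.9 kcal/mol at ωB97X-D/def2-TZVP and 23.1 kcal/mol at ωB97M-V/def2-TZVP. The blind forecast of 20.0 kcal/mol for the barrier in electronic energy above the reactant at its lowest located minimum at ωB97M-V/def2-TZVP//B3LYP-D3(BJ)/def2-SVP in the gas phase was 3.1 kcal/mol too low.

The step as a whole carries a -18.3 kcal/mol reaction energy in electronic energy between the separate, relaxed molecules of the two sides at ωB97M-V/def2-TZVP//B3LYP-D3(BJ)/def2-SVP in the gas phase.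

The geometry of the new bond is the next question. The optimised saddle point has C9-N2 at 2.24 Å at the transition state. The forecast of 2.15 Å for C9-N2 was 0.09 Å too short, which counts as a hit. The path ends with C9-N2 at 1.47 Å at the product end of the path.

The electrons of the closing atoms and the bonds of the ring come next. Charges are IAO charges and bond orders are Wiberg bond orders in the IAO basis, at B3LYP-D3(BJ)/def2-SVP. The carbon end of the new bond shows C9 with a charge of -0.33 e at the reactant end of the path and C9 with a charge of -0.34 e at the transition state. The nitrogen end shows N2 with a charge of -0.14 e at the reactant end of the path and N2 with a charge of -0.10 e at the transition state.

Within the carbon chain the saddle point has C8-C4 with a bond order of 1.42 and C9-C8 with a bond order of 1.46. The diazo unit shows C4-N3 with a bond order of 1.20 and N3-N2 with a bond order of 2.11. The new bond shows C9-N2 with a bond order of 0.44, and C9-N2 has covered 37% of the way to its product bond order. As for where the saddle point lies on the path, the blind forecast that the transition state would be central does not hold: the saddle point is early.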